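The forecaster thought first of charge: a carbanion and an iminium nitrogen locked in one ring. I start from the same drawing, `[H]/N=C1/[C-:7](C)[CH2:2][N+:1]1=[CH2:8]`. C7 carries the formal negative charge and a methyl group. N1 carries the formal positive charge and the exocyclic methylene C8. Between them sits the ring methylene C2. The product is `[H]/N=C(/[C:7](C)=[CH2:2])[N:1]=[CH2:8]`, open and without formal charges. So the ring opens. C2-N1 breaks. C7-C2 rises to a double bond.

Now the forecast, step by step. The forecaster reasoned that the separated charges would be costly without a medium around them. It reasoned that opening the ring would remove the charge separation and would add conjugation. The step should therefore release a great deal of energy. The forecaster pictured the lone pair on C7 as ready to push toward C2. The cost of the climb, in the forecaster's view, would come from stretching the carbon-nitrogen bond while the new pi bond had yet to develop. With such a driving force the transition state was expected to be early. The breaking bond should then be stretched only in part. The barrier was expected to stay moderate.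

I turn to the calculation. I commit to the geometry before any energy. The bond to watch is the one that breaks. The optimised structures have C2-N1 measuring 1.48 Å at the reactant end of the path and C2-N1 measuring 1.81 Å at the transition state. On that distance, the forecast of 1.95 Å for C2-N1 was 0.14 Å too long, which counts as a hit.

Next question: how much bonding remains at the saddle point? A convention is needed here: by bond order is meant the Wiberg bond order in the IAO basis, by charge the IAO charge, at B3LYP-D3(BJ)/def2-SVP. The saddle point shows a C2-N1 bond order of 0.60 at the transition state and a C7-C2 bond order of 1.26. The exocyclic bond comes with a C8-N1 bond order of 1.74. I also check the nitrogen that takes up the electrons. It has a charge of 0.00 e on N1 at the reactant end of the path and a charge of -0.10 e on N1 at the transition state. How the path is laid out is quickly said: the path has a single stage. In terms of progress, C2-N1 has covered 36% of the way to its product bond order at the transition state. As for where the saddle point lies, the blind forecast that the transition state would be early holds: this is an early transition state.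

Now the energies. The convention comes once: what follows is electronic energy at ωB97M-V/def2-TZVP on geometries from B3LYP-D3(BJ)/def2-SVP in the gas phase wherever nothing else is named, with each barrier counted from the minimum at the reactant end of the path. From end to end I find a reaction energy of -47.2 kcal/mol in electronic energy between the minima at the two ends of the path at ωB97M-V/def2-TZVP//B3LYP-D3(BJ)/def2-SVP in the gas phase. That leaves the height of the climb. The calculation gives a barrier in electronic energy above the minimum at the reactant end of the path at ωB97M-V/def2-TZVP//B3LYP-D3(BJ)/def2-SVP in the gas phase that comes to 14.3 kcal/mol. The blind forecast of 21.0 kcal/mol for the barrier in electronic energy above the minimum at the reactant end of the path at ωB97M-V/def2-TZVP//B3LYP-D3(BJ)/def2-SVP in the gas phase was 6.7 kcal/mol too high.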